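The bond to be made in `O=C[C:3](/[CH:7]=[CH:5]\[CH:2]=[CH2:9])=[C:8]=[O:10]>>O=C[C:3]1=[CH:7][CH:5]=[CH:2][CH2:9][C:8]1=[O:10]` is C8-C9, the one new bond of the step. C8-C3 drops to a single bond, C7-C5 drops to a single bond and C2-C9 drops to a single bond, while C3-C7 rises to a double bond and C5-C2 rises to a double bond. Nothing between the labelled atoms breaks outright, and every hydrogen stays on its carbon. Reactant and product are isomers, and the open chain of the reactant is a six-membered ring in the product. The step drawn here, read from left to right, is a six-electron ring closure of a dienylketene to a cyclohexa-2,4-dienone.

The reactant holds a ketene unit in which C3, C8 and O10 stand in a row, joined by two double bonds. C8 is bonded to O10 and C3 and bears no hydrogen. C3 bears no hydrogen either: its three neighbours are C8, C7 and the carbon of a formyl group. From C3 a chain runs through C7 and C5 and on through C2 to C9. C7, C5 and C2 bear one hydrogen each, and C9 is a methylene end with two hydrogens and no other substituent. C7-C5 is drawn with the Z configuration, which places C3 and C2 on the same side of that double bond. The two atoms that join, C8 and C9, are thus the ends of the line C8, C3, C7, C5, C2, C9. The one substituent beside the ketene unit and the chain is the formyl group on C3, directly next to C8.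

In the product, C8 is a ring ketone carbon bonded to O10, C3 and C9, and C8-O10 is drawn double on both sides of the arrow. C9 is a ring methylene between C2 and C8, with its two hydrogens. C3 keeps the formyl group and has C7 as its doubly bonded neighbour, so the formyl group stands on a ring carbon next to the ketone carbon. Five double bonds are drawn in the reactant and four in the product.

How far a bond has come means the share that it has made of its change in Wiberg bond order between the path's two ends; energies are electronic, at B3LYP-D3(BJ)/def2-SVP, in the gas phase, counted from the minimum at the reactant end of the path. 6.0 kcal/mol is the barrier, -26.7 kcal/mol the reaction energy. The saddle point in numbers: C8-C9 2.19 Å (bond order 0.29). There the forming bond has come 29% of its way; in its class, 176 steps computed alike, the median is 26% and eight of ten lie between 24% and 29%: this step lies at the upper edge of that span, within a point of its end. Up to a reaction energy of -29.4 kcal/mol, their median, these steps make up the more downhill half, with saddle points at a median of 25%; the other half at 28%: in this class the bonds have come less far at the saddle points of the more downhill steps; this step is of the less downhill half. Three classes, computed alike and ordered by their median reaction energies, each with that median and, behind it, the median of how far the bonds have come at its saddle points: 204 steps of the kind a 1,3-dipolar cycloaddition of an azide to an alkyne: -66.6 kcal/mol, 22%; this step's own class, 176 steps: -29.4 kcal/mol, 26%; 167 steps of the kind a [2+2] cycloreversion of a beta-lactone to a ketene and a carbonyl compound: +25.3 kcal/mol, 62%. Eight of ten or more of the steps of this step's class keep within 3 points of its median; allow for as much on a next step of the class; less far the more downhill that next step is.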